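Notes to self on the ring closure `C1CC1[C:5](/[CH:2]=[CH:3]\[CH:7]=[CH2:6])=[O:1]>>C1CC1[C:5]1=[CH:2][CH:3]=[CH:7][CH2:6][O:1]1`.

Start from the drawing. The reactant `C1CC1[C:5](/[CH:2]=[CH:3]\[CH:7]=[CH2:6])=[O:1]` is a ketone. The carbonyl carbon C5 carries a cyclopropyl group on one side and the chain C2, C3, C7, C6 on the other. C2 and C3 share a double bond, C7 and C6 share another, and C6 is a terminal methylene end. O1 sits on C5 and on nothing else. The cyclopropyl ring has three carbons and appears unchanged on both sides of the arrow.

The product `C1CC1[C:5]1=[CH:2][CH:3]=[CH:7][CH2:6][O:1]1` is a six-membered ring holding one oxygen. One new bond does it: C6-O1 forms. The remaining changes are shifts of double bonds along the chain. C5-O1 drops to a single bond, C2-C5 rises to a double bond, C3-C2 drops to a single bond, C7-C3 rises to a double bond, and C6-C7 drops to a single bond. Nothing breaks outright, and the atom count stays as it was, so this is an isomerisation within one molecule.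

Geometries: the saddle point and the minima on both sides were optimised at B3LYP-D3(BJ)/def2-SVP; every other level below is a single point on those structures.

Convention for the energies: what follows is electronic energy at B3LYP-D3(BJ)/def2-SVP in the gas phase wherever nothing else is named, with each barrier counted from the reactant at its lowest located minimum.

How high is the barrier at the geometry's own level, and where does the product end up? The climb comes out as a 21.8 kcal/mol barrier in electronic energy above the reactant at its lowest located minimum at B3LYP-D3(BJ)/def2-SVP in the gas phase. The balance between the two sides is a 1.7 kcal/mol reaction energy in electronic energy between the separate, relaxed molecules of the two sides at B3LYP-D3(BJ)/def2-SVP in the gas phase.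

What happens when the dispersion term is left off? The single points yield a 23.3 kcal/mol barrier in electronic energy above the reactant at its lowest located minimum at B3LYP/def2-SVP//B3LYP-D3(BJ)/def2-SVP in the gas phase. Against the home level, in electronic energy in the gas phase, the change from B3LYP-D3(BJ)/def2-SVP to B3LYP/def2-SVP//B3LYP-D3(BJ)/def2-SVP raises the barrier, counted from the reactant at its lowest located minimum, by 1.5 kcal/mol. For the two sides I get a 2.8 kcal/mol reaction energy in electronic energy between the separate, relaxed molecules of the two sides at B3LYP/def2-SVP//B3LYP-D3(BJ)/def2-SVP in the gas phase.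

Next, the triple-zeta basis set with the home functional. Here the calculation has a 22.3 kcal/mol barrier in electronic energy above the reactant at its lowest located minimum at B3LYP-D3(BJ)/def2-TZVP//B3LYP-D3(BJ)/def2-SVP in the gas phase. As for the shift, in electronic energy in the gas phase, the change from B3LYP-D3(BJ)/def2-SVP to B3LYP-D3(BJ)/def2-TZVP//B3LYP-D3(BJ)/def2-SVP moves the barrier, counted from the reactant at its lowest located minimum, by 0.5 kcal/mol, which counts as about the same. The two sides are separated by a 4.0 kcal/mol reaction energy in electronic energy between the separate, relaxed molecules of the two sides at B3LYP-D3(BJ)/def2-TZVP//B3LYP-D3(BJ)/def2-SVP in the gas phase.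

Then another functional in the starting basis set. This gives a 20.4 kcal/mol barrier in electronic energy above the reactant at its lowest located minimum at PBE0-D3(BJ)/def2-SVP//B3LYP-D3(BJ)/def2-SVP in the gas phase. For the shift, in electronic energy in the gas phase, the change from B3LYP-D3(BJ)/def2-SVP to PBE0-D3(BJ)/def2-SVP//B3LYP-D3(BJ)/def2-SVP lowers the barrier, counted from the reactant at its lowest located minimum, by 1.4 kcal/mol. The ring closure comes with a -2.9 kcal/mol reaction energy in electronic energy between the separate, relaxed molecules of the two sides at PBE0-D3(BJ)/def2-SVP//B3LYP-D3(BJ)/def2-SVP in the gas phase.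

The remaining level yields a 22.7 kcal/mol barrier in electronic energy above the reactant at its lowest located minimum at ωB97M-V/def2-TZVP//B3LYP-D3(BJ)/def2-SVP in the gas phase. Note for later: in electronic energy in the gas phase, the change from B3LYP-D3(BJ)/def2-SVP to ωB97M-V/def2-TZVP//B3LYP-D3(BJ)/def2-SVP moves the barrier, counted from the reactant at its lowest located minimum, by 0.9 kcal/mol, which counts as about the same. Its value for the two sides is a -0.3 kcal/mol reaction energy in electronic energy between the separate, relaxed molecules of the two sides at ωB97M-V/def2-TZVP//B3LYP-D3(BJ)/def2-SVP in the gas phase.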